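Which bonds are gone on the product side of the step `C/C(CC#N)=[C:6]1\[CH2:1][C:8](=O)[O:9]1>>CC(CC#N)=[C:6]=[O:9].O=[C:8]=[CH2:1]`, which gain double-bond character, and what is each molecule on the two sides?

The step drawn here, read from left to right, is a [2+2] cycloreversion of a 4-alkylidene beta-lactone to two ketenes.

In the reactant, C6 carries a double bond to an alkylidene carbon, and that carbon bears a methyl group and a cyanomethyl group, whose end is the cyano group. C1 is a methylene carbon with two hydrogens, C8 is the carbonyl carbon of the lactone, and O9 is its ring oxygen. The reactant is one molecule with a four-membered ring made of C1, C8, O9 and C6. The product side holds two molecules, both ketenes. The ketene `CC(=[C:6]=[O:9])CC#N` contains C6 and O9: C6 is its central carbon, and the alkylidene carbon forms its other end. The ketene `[CH2:1]=[C:8]=O` contains C1 and C8: C8 is its central carbon and C1 its methylene end. Two ring bonds break: C1-C6 breaks and C8-O9 breaks. No new bond joins atoms that were apart in the reactant. C1-C8 rises to a double bond, and O9-C6 rises to a double bond.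

Both reaction energies are taken between the separate, relaxed molecules of the two sides, the reactant side's energy being taken off the product side's; in this class one molecule becomes two; geometries, harmonic frequencies and energies are all computed at B3LYP-D3(BJ)/def2-SVP in the gas phase. For this step the calculation gives a reaction energy of 31.7 kcal/mol in electronic energy and of 26.9 kcal/mol with zero-point energy: its correction is -4.8 kcal/mol. Zero-point energy is what vibrations hold even at absolute zero; one molecule ends as two, so some vibrations have turned into free motion, and the product side holds less zero-point energy. Across all classes, over 8,144 computed steps in which one molecule becomes two (none larger than 24 non-hydrogen atoms), the corrections have their median at -3.8 kcal/mol; -5.0 kcal/mol to -2.4 kcal/mol holds four in five; so a step of no known class is estimated by its electronic reaction energy less 3.8 kcal/mol, with 1.4 kcal/mol as the margin. For the 54 steps counted in this class alone the correction has a median of -4.9 kcal/mol and spans -5.3 kcal/mol to -4.5 kcal/mol in four cases of five; this step's own correction lies inside that range. On a further step of the class the estimate of the reaction energy with zero-point energy is its electronic reaction energy less 4.9 kcal/mol, give or take 0.4 kcal/mol, that range's farthest reach from its median; the margins told here describe the correction's spread, not the reaction energy's accuracy. The coarser rule, worked on this step, gives 27.9 kcal/mol where the calculation has 26.9 kcal/mol: 1.0 kcal/mol apart, inside the coarser rule's margin of 1.4 kcal/mol. Worked with the class's median, 31.7 kcal/mol less 4.9 kcal/mol comes to 26.8 kcal/mol, 0.1 kcal/mol from the computed 26.9 kcal/mol, inside the class's margin of 0.4 kcal/mol; the nearer estimate is the class's.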